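`C[O:3][C@@H:8](O)[CH:4]=[C:7](C)C`

C7-O3 has to form and C8-O3 has to break: `C[O:3][C@@H:8](O)[CH:4]=[C:7](C)C>>C[O:3][C:7](C)(C)/[CH:4]=[CH:8]/O`. Sorted by what happens to the bonds, this step stands with steps that start from one molecule, from two public data sets, recomputed alike, in which likewise a carbon-oxygen bond forms, a carbon-oxygen bond breaks, a carbon-carbon single bond becomes a double bond and a carbon-carbon double bond becomes a single bond. For the class it counts which bonds change and which of them share an atom, nothing else in the molecule; no member has more than 10 non-hydrogen atoms.

The reactant is an open-chain hemiacetal. C8 is its stereocentre and carries one hydrogen, a hydroxyl group, the methoxy oxygen O3 and the alkene carbon C4. O3 also carries a methyl group. C4 has one hydrogen and a double bond to C7, and C7 carries two methyl groups and no hydrogen. That exchange of partners at O3 hands the methoxy group from one end of the three-carbon unit C8, C4, C7 to the other. C7-C4 drops to a single bond and C8-C4 rises to a double bond. At the saddle point the reacting atoms O3, C8, C4 and C7 form a ring of four atoms. The product is an enol: C7 now bears O3 beside its two methyl groups, C8 bears the hydroxyl group and one hydrogen, and the new double bond C8-C4 is drawn trans, with C7 and the hydroxyl oxygen on opposite sides. C8 is no longer a stereocentre.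

Gas phase, electronic energies, barriers from the minimum at the reactant end of the path; the geometries come from B3LYP-D3(BJ)/def2-SVP. Between B3LYP-D3(BJ)/def2-SVP and ωB97M-V/def2-TZVP this step's barrier moves by +5.8 kcal/mol: from 56.5 kcal/mol to 62.3 kcal/mol. Among the 302 steps of its class computed alike the median move is +0.7 kcal/mol; between -1.5 kcal/mol and +4.4 kcal/mol lie eight of ten: this step lies over the upper end of that span. A median move of +0.7 kcal/mol is less than the scatter around it: the allowance counts for more than the median; for a next step computed alike expect the barrier at ωB97M-V/def2-TZVP within 3.7 kcal/mol of its barrier at B3LYP-D3(BJ)/def2-SVP plus the class's median: it held in eight of ten or more of these steps. This step's own barriers, 56.5 kcal/mol at B3LYP-D3(BJ)/def2-SVP and 62.3 kcal/mol at ωB97M-V/def2-TZVP, differ by 5.8 kcal/mol; with the median added the sum reads 57.2 kcal/mol and misses by 5.1 kcal/mol: outside the allowance. This step belongs to the 302 steps counted.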